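In `CC(C)/[CH:6]=[S+:2]/[O-:8].Brc1ccc([CH:4]=[CH2:7])cc1>>CC(C)[C@@H:6]1[S:2][O:8][CH2:7][C@@H:4]1c1ccc(Br)cc1`, the sulfine carries an isopropyl group on C6, and the alkene carries a para-bromophenyl group on C4. The step drawn here, read from left to right, is a 1,3-dipolar cycloaddition of a sulfine (a thiocarbonyl oxide) to an alkene.

Besides the isopropyl group, C6 holds one hydrogen and a double bond to S2. S2 bears the formal positive charge, and O8, a terminal atom bonded to S2 alone, bears the formal negative charge. As drawn, the isopropyl group and O8 stand on opposite sides of the C6-S2 double bond. In the alkene, C4 holds one hydrogen and the aryl ring, whose bromine stands para to C4. C7 is a methylene end, with two hydrogens and its double bond to C4. The sulfine presents a chain of three atoms, C6, S2 and O8, and the alkene presents the two carbons C4 and C7.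

Two bonds form: C6-C4 joins the carbon bearing the isopropyl group to the carbon bearing the aryl ring, and O8-C7 joins the terminal oxygen to the methylene end. C6-S2 drops to a single bond, and C4-C7 drops to a single bond. S2-O8 is drawn as a single bond on both sides of the arrow. At the saddle point of the calculation, the reacting atoms form a ring of five atoms, and the shape is endo.

New in the product is a neutral five-membered ring of C6, S2, O8, C7 and C4, with sulfur and oxygen as neighbours. C6 now bears the isopropyl group and C4 the aryl ring, each with one hydrogen and each drawn as a stereocentre.

Electronic energies in the gas phase, barriers from the separated molecules; both levels on geometries from B3LYP-D3(BJ)/def2-SVP. The barrier of this step: 5.1 kcal/mol at B3LYP-D3(BJ)/def2-SVP; 14.7 kcal/mol at B3LYP-D3(BJ)/def2-TZVP; the move, +9.6 kcal/mol. Eight of ten of the 423 steps of its class computed alike show a move between +7.8 kcal/mol and +11.0 kcal/mol, with a median of +9.3 kcal/mol: this step lies inside that span. Add the class's median to a barrier at B3LYP-D3(BJ)/def2-SVP: in eight of ten or more of these steps the sum lay within 1.7 kcal/mol of the barrier at B3LYP-D3(BJ)/def2-TZVP; on a next step of the class allow for as much. For this step the sum is 14.4 kcal/mol and the barrier at B3LYP-D3(BJ)/def2-TZVP 14.7 kcal/mol: 0.3 kcal/mol apart, within the allowance.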